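The reactant side is a single molecule, `C[C:1](O)([O:6][CH:8]=[O:5])[NH2:2]`: one carbon that carries a methyl group, a hydroxyl group, an amino group and a formate ester oxygen. On the product side stand `[H]/[N:2]=[C:1](/C)O`, with a carbon-nitrogen double bond, and formic acid, `[OH:5][CH:8]=[O:6]`. C1-O6 breaks, N2-H2 breaks and O5-H2 forms, through a ring of six reacting atoms at the transition state. In the calculation, at the product end of the path the product molecules lie side by side in one complex.

Reactant end of the path, transition state, product end: in that order, the named atoms' IAO charges, at B3LYP-D3(BJ)/def2-SVP, in e: H2 0.26, 0.29, 0.32; N2 -0.54, -0.45, -0.48; C1 0.49, 0.50, 0.40; O6 -0.39, -0.56, -0.48; C8 0.40, 0.39, 0.41; O5 -0.46, -0.55, -0.48.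

O6 is the ester oxygen of the formate group, the atom that links the formyl carbon C8 to the central carbon C1. According to the computed charges, on the way to the transition state O6 has become more negative by 0.17 e: the largest such shift among the named atoms.

Bond by bond, the Wiberg order (IAO basis, at B3LYP-D3(BJ)/def2-SVP) at the reactant end of the path, the transition state, the product end: O5-H2 0.02, 0.20, 0.67; N2-H2 0.89, 0.68, 0.19; C1-O6 0.76, 0.18, 0.00; C1-N2 1.08, 1.43, 1.78; C8-O6 1.16, 1.49, 1.76; C8-O5 1.78, 1.48, 1.20.

C1-O6 is the link between the central carbon and the formate group, and O5-H2 joins the formyl oxygen to the hydrogen that starts on the amino nitrogen. By the computed orders, at the transition state C1-O6, which breaks, has gone through 76% of its change in bond order, the most among the bonds that form or break, and O5-H2, which forms, through 28%, the least. A synchronicity of 1 would mean that the bonds that form or break (O5-H2, N2-H2 and C1-O6) have all gone through the same share of their change in bond order at the transition state; it is 0.65, and the bonds that only change their order are not counted in it. The transition state has a single imaginary frequency of 274i cm-1; of the stretching of the three forming and breaking bonds in that mode O5-H2 makes up the largest share, 56%. The Wiberg orders of an atom's own changing bonds, summed at the reactant end of the path, then at the transition state, then at the product end: O6 (C1-O6 and C8-O6): 1.92, 1.67, 1.76, with a value at the transition state that is neither its lowest nor its highest by as much as 0.10.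

For the release of formic acid from C1, the calculation gives a barrier of 13.3 kcal/mol in electronic energy above the minimum at the reactant end of the path at ωB97M-V/def2-TZVP//B3LYP-D3(BJ)/def2-SVP in the gas phase.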